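Which groups sit on the reacting atoms of `[BH3-:5][NH3+:3].COC/[CH:8]=[N:4]/c1ccccc1>>[BH2:5][NH2:3].COC[CH2:8][NH:4]c1ccccc1`?

The step drawn here, read from left to right, is a transfer of two hydrogens from an amine borane to an imine.

What does the amine borane carry? In `[BH3-:5][NH3+:3]`, B5 and N3 are bonded directly to each other. B5 bears three hydrogens and a formal negative charge, and N3 bears three hydrogens and a formal positive charge. The molecule has no carbon. Two of its hydrogens move, and are named here for the atoms they start on: H5 on B5 and H3 on N3. The four other hydrogens stay bonded to B5 and N3 throughout the step as drawn.

What does the imine carry? In `COC/[CH:8]=[N:4]/c1ccccc1`, C8 and N4 are joined by a double bond. C8 bears one hydrogen and a methoxymethyl group, whose oxygen is separated from C8 by one methylene carbon. N4 bears a phenyl ring and no hydrogen. Neither atom has a formal charge.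

Which bonds change? Two bonds break, H3-N3 and B5-H5, and two bonds form, H3-N4 and H5-C8. The hydrogen taken from nitrogen N3 ends on nitrogen N4, and the hydrogen taken from boron ends on carbon C8. C8-N4 drops to a single bond. B5-N3 is drawn as a single bond on both sides of the reaction. The methoxymethyl group and the phenyl ring keep all their bonds.

What is new in the products? In `COC[CH2:8][NH:4]c1ccccc1`, C8 bears two hydrogens and N4 bears one, beside its phenyl ring. In `[BH2:5][NH2:3]`, B5 and N3 each bear two hydrogens, and neither has a formal charge.

Both barriers are electronic energies in the gas phase, counted from the complex of the two partners, on geometries from B3LYP-D3(BJ)/def2-SVP. From the separated molecules this step's barrier at B3LYP-D3(BJ)/def2-SVP reads 1.3 kcal/mol; they first bind to a complex 13.6 kcal/mol below them, and from that complex the barriers here are counted. The depth of the complex is no sharp number here: in a double-zeta basis close partners borrow each other's basis functions, and that lowers both the complex and the transition state by a few kcal/mol against the separated molecules.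

14.9 kcal/mol at B3LYP-D3(BJ)/def2-SVP, 20.5 kcal/mol at ωB97M-V/def2-TZVP: this step's barrier moves by +5.6 kcal/mol between the two. Its class, 55 steps computed alike, has a median of +3.9 kcal/mol for that change, with eight of ten from +2.9 kcal/mol to +5.0 kcal/mol: this step lies over the upper end of that span. For a next step of this class computed alike: add the class's median to the barrier at B3LYP-D3(BJ)/def2-SVP and allow for 1.1 kcal/mol: in eight of ten or more of these steps the sum lay that near the barrier at ωB97M-V/def2-TZVP. On this step itself 14.9 kcal/mol with the median added gives 18.8 kcal/mol, 1.7 kcal/mol from the 20.5 kcal/mol at ωB97M-V/def2-TZVP: outside that allowance; taken as it is, the barrier at B3LYP-D3(BJ)/def2-SVP misses that at ωB97M-V/def2-TZVP by 5.6 kcal/mol; this step is one of the 55 steps counted.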